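Notes to self on the hydrogen shift in `[CH2:6]=[CH:3]/[CH:2]=[CH:9]\[C@H:8](C)C(OC)OC`. The forecaster could see the two drawn structures, the list of bonds that change, and the method and medium that were asked for. It could see no energy, no length and no bond order of the calculation.

What the drawing shows: H8 sits on C8, which also carries a methyl group and the carbon with the two methoxy groups. C8 is joined to C9, and the chain runs on through C2 and C3 to the terminal methylene C6. In the step H8-C8 breaks and H8-C6 forms. C8-C9 rises to a double bond, and C9-C2 drops to a single bond. C2-C3 rises to a double bond, and C3-C6 drops to a single bond. The labelled reaction is `COC(OC)[C@@H:8](C)/[CH:9]=[CH:2]\[CH:3]=[CH2:6]>>COC(OC)/[C:8](C)=[CH:9]/[CH:2]=[CH:3]\[CH3:6]`, and the product is `C/C=C\C=C(/C)C(OC)OC`.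

Now the forecast. The forecaster reasoned that a hydrogen bridging two carbons across a diene is costly in itself. It thought that a hydrogen on a tertiary carbon should come off more easily than one on a primary carbon. The forecaster argued that the product side would be more stable, since its new alkene at C8 would be more substituted and conjugated. Both points were expected to bring the barrier down from the value of the unsubstituted parent. Against that, the forecaster assumed that the acetal group would add some cost to the compact reactive shape. It reasoned that counting from the lowest conformer would add somewhat more. For the geometry, the forecaster pictured H8 roughly midway between the two carbons. It expected the breaking bond to be slightly less stretched than the forming bond is long, because the step should release energy and the hydrogen leaves a tertiary centre. The transition state as a whole was expected to be central.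

On to the calculated geometry, starting with the bond that opens. The optimised reactant has H8-C8 at 1.10 Å at the reactant end of the path, and the saddle point has H8-C8 at 1.43 Å at the transition state. The forecast of 1.39 Å for H8-C8 is 0.04 Å shorter than the calculated value and counts as a hit. The other contact of H8 comes out as H8-C6 at 1.42 Å. For this bond, the forecast of 1.47 Å for H8-C6 is 0.05 Å longer than the calculated value and counts as a hit.

A convention for what comes next: by bond order is meant the Wiberg bond order in the IAO basis, by charge the IAO charge, at B3LYP-D3(BJ)/def2-SVP. In the calculation, H8-C8 has covered 52% of the way to its product bond order at the transition state, and H8-C6 has covered 49% of the way to its product bond order. As to where the saddle point lies, the blind forecast that the transition state would be central holds: the transition state is central.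

Energy convention: what follows is electronic energy at ωB97M-V/def2-TZVP on geometries from B3LYP-D3(BJ)/def2-SVP in the gas phase wherever nothing else is named, with each barrier counted from the reactant at its lowest located minimum. The climb is a barrier in electronic energy above the reactant at its lowest located minimum at ωB97M-V/def2-TZVP//B3LYP-D3(BJ)/def2-SVP in the gas phase that comes to 37.8 kcal/mol. The blind forecast of 32.0 kcal/mol for the barrier in electronic energy above the reactant at its lowest located minimum at ωB97M-V/def2-TZVP//B3LYP-D3(BJ)/def2-SVP in the gas phase lies 5.8 kcal/mol under the calculated value.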